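In the drawing `N#C/[CH:1]=[CH:3]/[CH:8]=[CH2:4].c1csc([CH:6]=[O:9])c1>>N#C[C@H:1]1[CH:3]=[CH:8][CH2:4][C@H:6](c2cccs2)[O:9]1` a cyano group and one hydrogen sit on C1, which is one end of a four-carbon chain of alternating double and single bonds running C1, C3, C8, C4. The other end, C4, is a plain methylene carrying two hydrogens. C3 and C8 each carry one hydrogen. The second molecule is an aldehyde: C6 carries one hydrogen and a thiophene ring, attached through the ring carbon next to sulfur, and O9 is the carbonyl oxygen.

The step drawn here, read from left to right, is a hetero-Diels-Alder reaction of a diene with a heterodienophile.

The diene is the cyano compound, with C1 and C4 as its two ends. The heterodienophile is the aldehyde, and its reacting bond is the carbon-oxygen double bond C6-O9. The pairing as drawn puts the plain methylene end on the aldehyde carbon and the cyano-bearing end on the oxygen. Two bonds form, C4-C6 and C1-O9. In the same step C8-C3 rises to a double bond, while C4-C8, C3-C1 and C6-O9 each drop to a single bond. The cyano group and the thiophene ring stay as they are drawn in the starting materials. The product has a new ring of six atoms, one of them oxygen. C1 now bears the cyano group, a hydrogen and O9, and C6 bears the thiophene ring, a hydrogen, O9 and C4; both are drawn as stereocentres.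

Electronic energies in the gas phase, barriers from the separated molecules; both levels on geometries from B3LYP-D3(BJ)/def2-SVP. The barrier of this step: 31.3 kcal/mol at M06-2X/def2-TZVP; 31.2 kcal/mol at ωB97M-V/def2-TZVP; the move, -0.1 kcal/mol. In its class, 638 steps computed alike, the same change comes to -0.2 kcal/mol in the median and to between -1.2 kcal/mol and +0.8 kcal/mol in eight of ten: this step lies inside that span. A small median move, -0.2 kcal/mol: on a next step of this class computed alike allow for 1.0 kcal/mol around the barrier at M06-2X/def2-TZVP with the median added: so near the sum came to the barrier at ωB97M-V/def2-TZVP in eight of ten or more of these steps. Tried on this step: 31.1 kcal/mol expected, 31.2 kcal/mol found at ωB97M-V/def2-TZVP: off by 0.1 kcal/mol, inside the allowance.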